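When one group on a five-membered ring is exchanged among five members, how far does the barrier of its addition to an aldehyde move?

The bromo member shows what all five share: `Br[c:9]1o[cH:5][cH:7][cH:1]1.Fc1cc(F)cc([CH:3]=[O:8])c1>>Fc1cc(F)cc([C@H:3]2[C@:9]3(Br)O[C@@H:5]([CH:7]=[CH:1]3)[O:8]2)c1`. The aldehyde carbon C3 bonds to C9 of the ring, and the aldehyde oxygen O8 bonds to C5, the ring carbon on the other side of the ring oxygen. Two bonds form, C9-C3 and C5-O8. C3-O8 drops to a single bond. C9-C1 drops to a single bond, C7-C5 drops to a single bond, and C1-C7 rises to a double bond. The reacting atoms form a ring of six atoms, and reading round it gives C9, C1, C7, C5, O8 and C3.

What differs from member to member? One group only, and it stands on C9, an atom that takes up one of the new bonds. The aldehyde `O=Cc1cc(F)cc(F)c1` stays the same throughout, and C5 carries hydrogen in every member. The atom joined to C9 sorts the members into three groups. A halogen sits there in the bromo member, `Br[c:9]1[cH:1][cH:7][cH:5]o1`, and in the chloro member, `Cl[c:9]1[cH:1][cH:7][cH:5]o1`. A methyl group reaches C9 through a single heteroatom in the methylthio member, `CSc1ccco1`, and in the methoxy member, `COc1ccco1`. Carbon sits there in the ethyl member, `CCc1ccco1`.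

How high is the barrier in each group? Throughout, energies are given in electronic energy at ωB97M-V/def2-TZVP//B3LYP-D3(BJ)/def2-SVP in the gas phase and a barrier is counted from the separated molecules, unless something else is named. Setting a halogen beside a carbon group on C9, the calculation finds that the barrier in electronic energy above the separated molecules at ωB97M-V/def2-TZVP//B3LYP-D3(BJ)/def2-SVP in the gas phase for the bromo member, 22.0 kcal/mol, and that for the ethyl member, 21.8 kcal/mol, are about the same. For the two groups joined through sulfur and oxygen, the barrier in electronic energy above the separated molecules at ωB97M-V/def2-TZVP//B3LYP-D3(BJ)/def2-SVP in the gas phase for the methylthio member, 22.7 kcal/mol, and that for the methoxy member, 23.1 kcal/mol, are about the same. The second halogen member comes out with a 22.1 kcal/mol barrier in electronic energy above the separated molecules at ωB97M-V/def2-TZVP//B3LYP-D3(BJ)/def2-SVP in the gas phase for the chloro member. Across all five stands a range of 1.3 kcal/mol between the lowest and the highest value of the barrier in electronic energy above the separated molecules at ωB97M-V/def2-TZVP//B3LYP-D3(BJ)/def2-SVP in the gas phase in the series.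

That settles the opening question, and the next one looks beyond the barrier. What does the whole reaction cost or release, from the separated molecules to the bicyclic product, in each member? In rising order of the reaction energy in electronic energy between the separate, relaxed molecules of the two sides at ωB97M-V/def2-TZVP//B3LYP-D3(BJ)/def2-SVP in the gas phase: the methoxy member, -1.4 kcal/mol; the chloro member, 0.0 kcal/mol, and the bromo member, 0.1 kcal/mol, about the same; the ethyl member, 1.2 kcal/mol, and the methylthio member, 1.8 kcal/mol, about the same.

Now the transition state itself: how far have the new bonds come there? Here the bond orders are of Wiberg's kind, in the IAO basis, at B3LYP-D3(BJ)/def2-SVP. On this measure, the transition state is central in all five members.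

Does an exchange on C9 show in C9-C3 alone, or also in C5-O8, whose atoms carry none of the varied groups? C9-C3 has made 58% of its change in bond order at the transition state of the bromo member, and C5-O8 has made 48% of its change in bond order. With carbon on C9, C9-C3 has made 61% of its change in bond order at the transition state of the ethyl member, and C5-O8 has made 47% of its change in bond order. With sulfur on C9, C9-C3 has made 58% of its change in bond order at the transition state of the methylthio member, and C5-O8 has made 50% of its change in bond order.

One question remains: how evenly do the two new bonds change in each member? The members with a halogen or a carbon group on C9 show a synchronicity of 0.90 at the transition state of the bromo member, a synchronicity of 0.89 at the transition state of the chloro member and a synchronicity of 0.87 at the transition state of the ethyl member. The two members joined through sulfur and oxygen show a synchronicity of 0.93 at the transition state of the methylthio member and a synchronicity of 0.91 at the transition state of the methoxy member.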